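Study note on one step, reaction as drawn: `CN(C)C(=O)c1cc[c:6]([C:9](=O)[N:5]=[N+:3]=[N-:4])cc1>>CN(C)C(=O)c1cc[c:6]([N:5]=[C:9]=O)cc1.[N:3]#[N:4]`.

Groups at the reacting atoms, straight off the drawing. C6 is a carbon of the benzene ring, and its two ring neighbours each carry only hydrogen. C9 sits on C6 as a carbonyl carbon: it bears a doubly bonded oxygen, and on its other side it is bonded to N5. N5 carries nothing but C9 and N3. N3 is the middle nitrogen of the azide chain, drawn with a formal plus charge, and N4 is the end nitrogen, drawn with a formal minus charge. The reactant `CN(C)C(=O)c1cc[c:6]([C:9](=O)[N:5]=[N+:3]=[N-:4])cc1` is an acyl azide on a benzene ring. Across the ring from C6, in the para position, stands the dimethylamide group: its carbonyl carbon is attached to the ring, and its nitrogen carries two methyl groups. None of the atoms of that group is labelled, and none of its bonds changes in this step. The products as drawn are `CN(C)C(=O)c1ccc(N=C=O)cc1` and `N#N`.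

As drawn, from left to right, this step is a Curtius rearrangement.

Now the bonds, going from left to right. C6-C9 breaks, so the ring loses its link to the carbonyl carbon. C6-N5 forms, so the same ring carbon ends up bonded to nitrogen. N5-N3 breaks, and that frees N3 and N4 as molecular nitrogen. C9-N5, drawn single in the azide, rises to a double bond. N3-N4, drawn double in the azide, becomes the triple bond of the nitrogen molecule. C9 keeps its oxygen, so the new chain runs from the ring carbon through N5 and C9 to oxygen, with a double bond on each side of C9: an isocyanate group. The formal charges on N3 and N4 are gone on the product side, where both nitrogens are drawn neutral. The benzene ring and the para dimethylamide group come through as drawn. The count for this step: one bond forms, C6-N5, and two break, C6-C9 and N5-N3, while C9-N5 and N3-N4 only change order.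

Counted from the minimum at the reactant end of the path, the energies are electronic, at B3LYP-D3(BJ)/def2-SVP in the gas phase; how far a bond has come is measured by the share made of its change in Wiberg bond order from end to end of the path. The barrier comes to 40.8 kcal/mol, the reaction energy to -46.6 kcal/mol. The saddle point in numbers: C6-N5 2.12 Å (bond order 0.18), C6-C9 1.56 Å (bond order 0.80) and N5-N3 1.76 Å (bond order 0.52). On the mean the three forming and breaking bonds have come 34% of their way at the saddle point; the 165 steps of its class computed alike show a median of 35%, eight of ten between 33% and 36%: this step lies at the lower edge of that span, within a point of its end. Cut in two at their median reaction energy, -47.7 kcal/mol, these steps stand so: the more downhill half has its saddle points at a median of 35%, the other half at 35%: within a point of each other: in this class the two halves do not part; this step is of the less downhill half. From class to class: of the 87 classes computed alike, the third whose median reaction energies are the most downhill (-107.9 kcal/mol to -31.5 kcal/mol) has its classes' saddle points at a median of 27%, the middle third 39%, the third at the uphill end (-9.5 kcal/mol to +39.7 kcal/mol) 51%; this step's class, at -47.7 kcal/mol, is of the first third; for related steps textbooks know this direction, the more downhill the earlier the saddle point, as the Hammond postulate. Within 2 points of the median of this step's class: there lie eight of ten or more of its steps, and so much a next step of the class has to allow for. On the same geometries the more reliable ωB97M-V/def2-TZVP gives this step a barrier of 31.7 kcal/mol and a reaction energy of -54.8 kcal/mol. At ωB97M-V/def2-TZVP the median reaction energy for this step's class would be about -56 kcal/mol in place of -47.7 kcal/mol.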